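The first thought on seeing the structures concerns which atoms meet in `[CH:7]#[N+:9][CH2-:3].O=C(C(F)(F)F)[C:5]1=[CH:1]CCC1>>O=C(C(F)(F)F)[C@@:5]12CCC[C@@H:1]1[CH2:3][N:9]=[CH:7]2`. As drawn, from left to right, this step is a 1,3-dipolar cycloaddition of a nitrile ylide to an alkene. Partner A is `[CH:7]#[N+:9][CH2-:3]`, which bears C3, C7 and N9, and partner B is `O=C([C:5]1=[CH:1]CCC1)C(F)(F)F`, which bears C1 and C5. Partner A is a short chain that runs from the methylene end C3 through N9 to C7, and C7 carries one hydrogen. As drawn, N9 bears a formal positive charge and C3 a formal negative charge. Partner B is built on a five-membered carbon ring. Its double bond joins C5, which carries the trifluoroacetyl group, to C1, which carries one hydrogen. Two bonds form, C7-C5 and C3-C1, so a new ring closes through C5, C7, N9, C3 and C1. C5-C1 drops to a single bond, and C7-N9 drops from a triple to a double bond. The product has two five-membered rings that share one bond.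

The forecaster reasoned that the methylene end C3 should act as the carbanion-like terminus of the dipole. It reasoned that the trifluoroacetyl group should be a very strong acceptor and should polarize the alkene, which would make C1 the electrophilic site. From this the forecaster expected attack of C3 on C1 to be the main interaction, and that C3-C1 would be moderately stretched at the transition state. The forecaster judged that C7-C5 should stay very long, because C5 would become a quaternary centre and would lose its conjugation with the carbonyl. For the height of the barrier, the forecaster reasoned that a very reactive dipole meeting a strongly activated alkene should need a small electronic barrier. The forecaster argued that counting a free energy from the complex should add an entropic cost on top of that. Because the step should release much energy and the dipole should be so reactive, the forecaster expected an early transition state.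

In the calculation, the path runs in one stage. Its optimised structure has C7-C5 at 2.57 Å at the transition state. The forecast of 2.80 Å for C7-C5 is 0.23 Å longer than the calculated value. For the other forming bond, the same structure has C3-C1 at 2.35 Å, and the forecast of 2.15 Å for C3-C1 is 0.20 Å shorter than the calculated value. In the product the two bonds appear with C7-C5 at 1.53 Å at the product end of the path and C3-C1 at 1.56 Å.

How far have the bonds changed at the transition state? Here by bond order is meant the Wiberg bond order in the IAO basis, by charge the IAO charge, at B3LYP-D3(BJ)/def2-SVP. The bond order of C7-C5 at the transition state, 0.15, is smaller than that of C3-C1, 0.28. In terms of progress, C7-C5 stands at 14% of its change in bond order at the transition state, and C3-C1 stands at 27% of its change in bond order. Across the pair, the two forming bonds have made 21% of their change in bond order on average. The structure has a synchronicity of 0.69 at the transition state. The blind forecast that the transition state would be early holds: this is an early transition state. The bonds already present in the partners show a C5-C1 bond order of 1.53 at the transition state and an N9-C3 bond order of 1.43.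

Charge moves between the two molecules as well: partner A has given up 0.18 e of charge at the transition state, and partner B has taken up 0.18 e of charge at the transition state. The frontier orbitals come next. The calculation places the HOMO of partner A at -5.8 eV at B3LYP-D3(BJ)/def2-SVP and the LUMO of partner A at -0.5 eV at B3LYP-D3(BJ)/def2-SVP. Beside them stand the HOMO of partner B at -7.5 eV at B3LYP-D3(BJ)/def2-SVP and the LUMO of partner B at -2.3 eV at B3LYP-D3(BJ)/def2-SVP. The gap from the HOMO of partner A to the LUMO of partner B at B3LYP-D3(BJ)/def2-SVP, 3.5 eV, is smaller than the gap from the HOMO of partner B to the LUMO of partner A at B3LYP-D3(BJ)/def2-SVP, 7.0 eV.

The energies remain. Unless something else is named, an energy here is a free energy (low modes after Grimme, 1 atm) at ωB97M-V/def2-TZVP on geometries from B3LYP-D3(BJ)/def2-SVP in the gas phase and a barrier is counted from the complex of the two partners. Reshaping the partners has a price: the electronic distortion energy of partner A at B3LYP-D3(BJ)/def2-SVP in the gas phase, 10.5 kcal/mol, is larger than that of partner B, 4.6 kcal/mol. The contact between them answers with an electronic interaction energy of -17.4 kcal/mol between the two distorted partners at the transition state at B3LYP-D3(BJ)/def2-SVP in the gas phase. Over the whole step the calculation arrives at a -59.5 kcal/mol reaction energy at ωB97M-V/def2-TZVP//B3LYP-D3(BJ)/def2-SVP in the gas phase, in free energy (low modes after Grimme, 1 atm), between the minima at the two ends of the path. What is left is the height of the climb. In the calculation, level after level on the same structures (the saddle point and the minima on both sides, from B3LYP-D3(BJ)/def2-SVP), the barrier in free energy (low modes after Grimme, 1 atm) above the complex of the two partners in the gas phase reads 7.0 kcal/mol at B3LYP-D3(BJ)/def2-SVP, 8.9 kcal/mol at B3LYP/6-31G(d), 8.0 kcal/mol at M06-2X/6-311+G(d,p), 5.6 kcal/mol at PBE0-D3(BJ)/def2-SVP and 8.8 kcal/mol at ωB97M-V/def2-TZVP. The blind forecast of 15.0 kcal/mol for the barrier in free energy (low modes after Grimme, 1 atm) above the complex of the two partners at ωB97M-V/def2-TZVP//B3LYP-D3(BJ)/def2-SVP in the gas phase lies 6.2 kcal/mol over the calculated value.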